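A: In the reactant `C[N+:7](=[CH2:2])[C-:8](C(F)(F)F)[C:6](C(F)F)=[O:5]`, N7 carries a methyl group, the methylene C2 and C8, and it bears the formal positive charge. C8 bears the formal negative charge and a trifluoromethyl group. Its other neighbour is C6, which holds the carbonyl oxygen O5 and a difluoromethyl group.

B: And the other end of the step?

A: The other end is `C[N:7]1[CH2:2][O:5][C:6](C(F)F)=[C:8]1C(F)(F)F`, drawn with no formal charges. Reading across, C2-O5 forms and a ring closes through N7, C2, O5, C6 and C8. C8-C6 rises to a double bond, N7-C2 drops to a single bond, and C6-O5 drops to a single bond.

A: As drawn, from left to right, this step is a ring closure of an acyl azomethine ylide to a 4-oxazoline.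

B: How high is the climb to the saddle point? And what becomes of that number when the kind of energy, the level or the medium changes?

A: Unless something else is named, an energy here is an electronic energy at ωB97M-V/def2-TZVP on geometries from B3LYP-D3(BJ)/def2-SVP in the gas phase and a barrier is counted from the reactant at its lowest located minimum. On that convention, the step has a barrier that comes to 3.2 kcal/mol in electronic energy above the reactant at its lowest located minimum at ωB97M-V/def2-TZVP//B3LYP-D3(BJ)/def2-SVP in the gas phase.

B: Take the kinds of energy in turn. What comes with zero-point energy?

A: The step then shows a barrier that comes to 2.9 kcal/mol in electronic energy with zero-point energy above the reactant at its lowest located minimum at ωB97M-V/def2-TZVP//B3LYP-D3(BJ)/def2-SVP in the gas phase.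

B: Enthalpy?

A: Here the step has a barrier that comes to 2.6 kcal/mol in enthalpy above the reactant at its lowest located minimum at ωB97M-V/def2-TZVP//B3LYP-D3(BJ)/def2-SVP in the gas phase.

B: What is the free energy of activation, in one line?

A: It is the gap between the saddle point and the reactant once thermal motion at a given temperature and pressure is counted in, the term that enters a rate constant. For this step the calculation reports a barrier that comes to 2.9 kcal/mol in free energy (harmonic, 1 atm) above the reactant at its lowest located minimum at ωB97M-V/def2-TZVP//B3LYP-D3(BJ)/def2-SVP in the gas phase. Beside the electronic value at the level of the geometries, the barrier, counted from the reactant at its lowest located minimum, moves by 0.3 kcal/mol when free energy (harmonic, 1 atm) takes the place of electronic energy at B3LYP-D3(BJ)/def2-SVP in the gas phase: the two values count as about the same.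

B: And the treatment of the low modes?

A: Treating them after Grimme leaves a barrier that comes to 2.9 kcal/mol in free energy (low modes after Grimme, 1 atm) above the reactant at its lowest located minimum at ωB97M-V/def2-TZVP//B3LYP-D3(BJ)/def2-SVP in the gas phase.

B: The standard state?

A: Moving the harmonic value to the other standard state yields a barrier that comes to 2.9 kcal/mol in free energy (harmonic, 1 M) above the reactant at its lowest located minimum at ωB97M-V/def2-TZVP//B3LYP-D3(BJ)/def2-SVP in the gas phase. The low-mode treatment on that state yields a barrier that comes to 2.9 kcal/mol in free energy (low modes after Grimme, 1 M) above the reactant at its lowest located minimum at ωB97M-V/def2-TZVP//B3LYP-D3(BJ)/def2-SVP in the gas phase.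

B: Now keep the structures and change the level. What does each one give?

A: Level after level on the same structures (the saddle point and the minima on both sides, from B3LYP-D3(BJ)/def2-SVP), the barrier in electronic energy above the reactant at its lowest located minimum in the gas phase reads 5.6 kcal/mol at B3LYP-D3(BJ)/def2-SVP, 4.7 kcal/mol at B3LYP-D3(BJ)/6-31G(d), 4.6 kcal/mol at B3LYP-D3(BJ)/def2-TZVP and 3.2 kcal/mol at ωB97M-V/def2-TZVP.

B: And each shift against the level of the geometries?

A: For the smaller basis, with B3LYP-D3(BJ)/def2-SVP as the reference, B3LYP-D3(BJ)/6-31G(d)//B3LYP-D3(BJ)/def2-SVP moves the barrier, counted from the reactant at its lowest located minimum, by no more than 0.9 kcal/mol, in electronic energy in the gas phase: the two values count as about the same. For the triple-zeta basis, with B3LYP-D3(BJ)/def2-SVP as the reference, B3LYP-D3(BJ)/def2-TZVP//B3LYP-D3(BJ)/def2-SVP moves the barrier, counted from the reactant at its lowest located minimum, by no more than 1.0 kcal/mol, in electronic energy in the gas phase: the two values count as about the same.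

B: What happens once a continuum surrounds the molecule?

A: The calculation covers four continuum models. With the first, the barrier, counted from the reactant at its lowest located minimum, moves by 0.8 kcal/mol on the way from the gas phase into a conductor-like polarizable continuum model of acetonitrile, at B3LYP-D3(BJ)/def2-SVP, in electronic energy: the two values count as about the same. With the second, the barrier, counted from the reactant at its lowest located minimum, moves by 0.2 kcal/mol on the way from the gas phase into the SMD (solvation model based on density) continuum model of acetonitrile, at B3LYP-D3(BJ)/def2-SVP, in electronic energy: the two values count as about the same. Turning to the other solvent, the barrier, counted from the reactant at its lowest located minimum, moves by 0.4 kcal/mol on the way from the gas phase into a conductor-like polarizable continuum model of toluene, at B3LYP-D3(BJ)/def2-SVP, in electronic energy: the two values count as about the same. With the last model, the barrier, counted from the reactant at its lowest located minimum, moves by 0.0 kcal/mol on the way from the gas phase into the SMD (solvation model based on density) continuum model of toluene, at B3LYP-D3(BJ)/def2-SVP, in electronic energy: the two values count as about the same.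

B: Where does the step lead?

A: The step has a -7.7 kcal/mol reaction energy in electronic energy between the minima at the two ends of the path at B3LYP-D3(BJ)/def2-SVP in the gas phase. It also has a -13.9 kcal/mol reaction energy in electronic energy between the minima at the two ends of the path at ωB97M-V/def2-TZVP//B3LYP-D3(BJ)/def2-SVP in the gas phase.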